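Read the drawn structures before anything else. One molecule is `[CH2:9]=[S+:7][O-:8]`: a central sulfur S7 with a methylene carbon C9 on one side and an oxygen O8 on the other, the formal positive charge on S7 and the formal negative charge on O8. Two hydrogens sit on C9, and O8 is bonded to S7 alone. The other molecule is `CC(=O)c1ccc([C:3]#[CH:4])cc1`. Its triple bond runs between C3 and C4. C4 is the terminal carbon and bears one hydrogen. C3 bears a benzene ring, and an acetyl group sits on that ring para to the alkyne.

Both molecules have two unlike ends, so two orientations are possible. Each one joins the two ends of the first molecule to the two alkyne carbons and closes a ring of five atoms: C3, C4, C9, S7 and O8. On the substituted carbon at oxygen path, C9-C4 and O8-C3 are the new bonds, in `[CH2:9]=[S+:7][O-:8].CC(=O)c1ccc([C:3]#[CH:4])cc1>>CC(=O)c1ccc([C:3]2=[CH:4][CH2:9][S:7][O:8]2)cc1`, and the product is `CC(=O)c1ccc([C:3]2=[CH:4][CH2:9][S:7][O:8]2)cc1`. On the substituted carbon at carbon path the pairing is crossed: C9-C3 and O8-C4 are the new bonds, in `[CH2:9]=[S+:7][O-:8].CC(=O)c1ccc([C:3]#[CH:4])cc1>>CC(=O)c1ccc([C:3]2=[CH:4][O:8][S:7][CH2:9]2)cc1`, and the product is `CC(=O)c1ccc([C:3]2=[CH:4][O:8][S:7][CH2:9]2)cc1`. The path names record where C3 ends up, on oxygen in one ring and on carbon in the other. In both rings C9-S7 drops to a single bond, and C3 and C4 are left joined by a double bond.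

The forecaster reasoned from the structures alone that the aryl ring with its acetyl group would polarise the triple bond. It reasoned that C4 would then carry the larger coefficient in the empty orbital and should be the natural site for attack by a nucleophilic carbon. The forecaster thought that C9 would be that nucleophilic end of the dipole. With C9 on C4, O8 would close onto C3, and the forecaster reasoned that the ring and its acetyl group could spread out whatever charge or spin gathered on C3. With the crossed pairing, C9 would have to attack C3 against that orbital preference, and the forecaster thought that O8 would gain little at C4. The forecaster expected that the substituted carbon at carbon path would have the higher barrier. It guessed a value for the gap between the two barriers as well.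

The level is ωB97M-V/def2-TZVP//B3LYP-D3(BJ)/def2-SVP in the gas phase and the energies are given in electronic energy, unless something else is named; a barrier is counted from the separated molecules. On the two barriers: the blind forecast that the substituted carbon at oxygen path would have the lower barrier holds: the barrier in electronic energy above the separated molecules at ωB97M-V/def2-TZVP//B3LYP-D3(BJ)/def2-SVP in the gas phase on the substituted carbon at carbon path, 23.4 kcal/mol, is higher than that on the substituted carbon at oxygen path, 20.5 kcal/mol. The blind forecast of 3.0 kcal/mol for the gap by which the substituted carbon at oxygen path would lie below the other, both barriers taken in electronic energy above the separated molecules at ωB97M-V/def2-TZVP//B3LYP-D3(BJ)/def2-SVP in the gas phase, came out 0.1 kcal/mol too large, which counts as a hit.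

Next I want the transition states themselves: on both paths the reacting atoms form a ring of five atoms. Bond orders are Wiberg bond orders in the IAO basis, at B3LYP-D3(BJ)/def2-SVP. Take the oxygen path. The optimised structure shows lengths of 2.06 Å for C9-C4 and 2.67 Å for O8-C3 at the transition state of the substituted carbon at oxygen path. In bond-order terms, C9-C4 stands at 40% of its change in bond order, and O8-C3 stands at 14% of its change in bond order. Reading the two bonds against each other, at the transition state of the substituted carbon at oxygen path, C9-C4 is further along than O8-C3.

Turning to the other path, the saddle point has lengths of 2.32 Å for C9-C3 and 2.01 Å for O8-C4 at the transition state of the substituted carbon at carbon path. In the same terms, C9-C3 stands at 29% of its change in bond order, and O8-C4 stands at 32% of its change in bond order. For this pair of bonds, at the transition state of the substituted carbon at carbon path, O8-C4 and C9-C3 are about equally far along. As for the position along the path, the transition state is early in both paths.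

Setting the two saddle points side by side, the substituted carbon at oxygen path is favoured over the substituted carbon at carbon path, of the paths computed: the barrier in electronic energy above the separated molecules at ωB97M-V/def2-TZVP//B3LYP-D3(BJ)/def2-SVP in the gas phase of the substituted carbon at carbon path lies 2.9 kcal/mol above that of the substituted carbon at oxygen path. Now the two ring products: the reaction energy in electronic energy between the separate, relaxed molecules of the two sides at ωB97M-V/def2-TZVP//B3LYP-D3(BJ)/def2-SVP in the gas phase on the substituted carbon at oxygen path, -53.2 kcal/mol, is lower than that on the substituted carbon at carbon path, -51.8 kcal/mol. One last pair of barriers for these notes: the barrier in electronic energy above the separated molecules at B3LYP-D3(BJ)/def2-SVP in the gas phase on the substituted carbon at carbon path, 12.9 kcal/mol, is higher than that on the substituted carbon at oxygen path, 9.5 kcal/mol.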